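`O=[C:6]=[C:3](Cl)Cl.C[C:5]#[CH:8]`

Two chlorine atoms sit on C3 of the ketene `O=[C:6]=[C:3](Cl)Cl`. C3 is doubly bonded to C6, the carbon that also carries the oxygen. In the alkyne `C[C:5]#[CH:8]` a methyl group sits on C5, and a hydrogen sits on C8, the terminal carbon. The reaction as drawn is `O=[C:6]=[C:3](Cl)Cl.C[C:5]#[CH:8]>>C[C:5]1=[CH:8][C:6](=O)[C:3]1(Cl)Cl`. The step drawn here, read from left to right, is a [2+2] cycloaddition of a ketene with an alkyne to a cyclobutenone.

Which atoms of the two molecules are joined? C3, with its two chlorine atoms, bonds to C5, the alkyne carbon that carries the methyl group: C3-C5 forms. C6, with its oxygen, bonds to C8, the alkyne carbon that carries the hydrogen: C6-C8 forms. The pairing as drawn places the dichlorinated carbon next to the methyl-bearing carbon.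

What becomes of the bonds that join these atoms in the reactants? C3-C6, double in the ketene, drops to a single bond. C8-C5, triple in the alkyne, drops to a double bond. Neither of them breaks, and each reactant keeps all its atoms: the two molecules simply add to each other. The oxygen is drawn doubly bonded to C6 on both sides of the arrow.

What is new in the product? The product `C[C:5]1=[CH:8][C:6](=O)[C:3]1(Cl)Cl` holds a four-membered ring. That ring runs through C3, C5, C8 and C6. C3 is now a saturated ring carbon holding both chlorine atoms, C6 is a ring carbonyl carbon, and C5 and C8 are the two ends of the ring double bond, with the methyl group on C5 and the hydrogen on C8.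

Geometries from B3LYP-D3(BJ)/def2-SVP; on them electronic energies in the gas phase, barriers from the separated molecules. This step's barrier reads 15.0 kcal/mol at B3LYP/def2-SVP and 9.2 kcal/mol at B3LYP-D3(BJ)/def2-SVP, a move by -5.8 kcal/mol. The class's own record, 51 steps computed alike: a median move of -6.5 kcal/mol, eight of ten from -8.1 kcal/mol to -4.7 kcal/mol: this step lies inside that span. Add the class's median to a barrier at B3LYP/def2-SVP: in eight of ten or more of these steps the sum lay within 1.8 kcal/mol of the barrier at B3LYP-D3(BJ)/def2-SVP; on a next step of the class allow for as much. This step's own sum, 8.5 kcal/mol, misses its barrier at B3LYP-D3(BJ)/def2-SVP by 0.7 kcal/mol: within the allowance; taken as it is, the barrier at B3LYP/def2-SVP misses that at B3LYP-D3(BJ)/def2-SVP by 5.8 kcal/mol; this step is one of the 51 steps counted.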